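What happens to the azide in `COC(=O)c1ccc(-c2cnc[c:6]([N:2]=[N+:7]=[N-:4])[n:1]2)cc1>>COC(=O)c1ccc(-c2cnc[c:6]3[n:2][n:7][n:4][n:1]23)cc1`, how high is the barrier, and what does the transition state look like?

The forecaster pictured the azide on C6 swinging its end nitrogen N4 toward the ring nitrogen N1. The step drawn here, read from left to right, is an azide-tetrazole ring closure. Let us read the drawing with care, since everything starts there. C6 of the pyrazine ring carries the azide chain N2, N7, N4, and N1 is the ring nitrogen joined to C6. The other ring carbon joined to N1 bears the aryl group with its ester. The product has a five-membered ring of one carbon and four nitrogens, fused to the six-membered ring. The one bond drawn as new is N1-N4.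

Now follow the forecast. The forecaster reasoned that the lone pair of N1 would attack N4. It argued that the electron-poor pyrazine ring would make N1 a weaker nucleophile and raise the barrier slightly. The forecaster expected the remote aryl group with its ester to add another small increase. N4 should be more electrophilic in such surroundings, which should partly compensate. The forecaster concluded that these effects would leave the barrier slightly raised. For the geometry, the forecaster expected the azide to bend substantially. It judged that the N1-N4 distance should be intermediate and noticeably longer than a full nitrogen-nitrogen single bond. The forecaster judged the reaction roughly thermoneutral or slightly uphill, and it expected a central transition state.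

Now we can turn to the calculation. Here the level is ωB97M-V/def2-TZVP//B3LYP-D3(BJ)/def2-SVP in the gas phase, energies are told in electronic energy with zero-point energy and a barrier is measured from the minimum at the reactant end of the path, save where something else is named. On the way from azide to fused ring, the path runs in one stage. The step costs a 20.2 kcal/mol barrier above the minimum at the reactant end of the path, in electronic energy with zero-point energy at ωB97M-V/def2-TZVP//B3LYP-D3(BJ)/def2-SVP in the gas phase. The blind forecast of 20.0 kcal/mol for the barrier in electronic energy with zero-point energy above the minimum at the reactant end of the path at ωB97M-V/def2-TZVP//B3LYP-D3(BJ)/def2-SVP in the gas phase proved 0.2 kcal/mol too low, which counts as a hit. The balance of the whole step is a reaction energy that comes to -0.5 kcal/mol between the minima at the two ends of the path, in electronic energy with zero-point energy at ωB97M-V/def2-TZVP//B3LYP-D3(BJ)/def2-SVP in the gas phase.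

Next comes the geometry of the new bond. The optimised structure has N1-N4 measuring 1.94 Å at the transition state. The forecast of 2.00 Å for N1-N4 proved 0.06 Å too long, which counts as a hit. For scale, the finished ring has N1-N4 measuring 1.35 Å at the product end of the path.

To see how far the electrons have moved, we need a scheme for counting them. Charges are IAO charges and bond orders are Wiberg bond orders in the IAO basis, at B3LYP-D3(BJ)/def2-SVP. Three bonds are worth reading here, and the calculation has N1-N4 with a bond order of 0.50 at the transition state, C6-N2 with a bond order of 1.21 and N7-N4 with a bond order of 2.05. Now look at the two atoms that join. The ring nitrogen shows N1 with a charge of -0.31 e at the reactant end of the path, then N1 with a charge of -0.17 e at the transition state. The azide end shows N4 with a charge of -0.12 e at the reactant end of the path, then N4 with a charge of -0.08 e at the transition state. Returning to the new bond, N1-N4 has made 40% of its change in bond order. The blind forecast that the transition state would be central holds: the saddle point is central.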